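`CN[C:3](=O)/[C:4]([OH:5])=[CH:9]/O`

Which bonds have to be made and broken among C3, C4 and C9 can be read from the drawn reaction: `CN[C:3](=O)/[C:4]([OH:5])=[CH:9]/O>>[H]/[O+:5]=[C-:4]\[CH:9](O)[C:3](=O)NC`. Sorted by what happens to the bonds, this step stands with steps that start from one molecule, from a public data set, recomputed alike, in which likewise a carbon-carbon bond forms, a carbon-carbon bond breaks, a carbon-oxygen single bond becomes a double bond and a carbon-carbon double bond becomes a single bond. The class takes in which changing bonds share an atom and leaves out all else in a structure; in size the members go up to 10 non-hydrogen atoms. The reactant is an open chain with a methylamide group at one end. The carbonyl carbon of that group is C3, which also carries the nitrogen, and the nitrogen in turn bears one hydrogen and a methyl group. C3 is joined to C4, and C4 is joined to C9 by a carbon-carbon double bond. C4 bears the hydroxyl oxygen O5, while C9 bears a second hydroxyl group and one hydrogen. The amide carbon has to shift from one alkene carbon to the other: C3-C4 breaks and C3-C9 forms. Both of these bonds end at C3. C4-C9 drops to a single bond, and C4-O5 rises to a double bond. At the saddle point C3, C4 and C9 form a three-membered ring, with O5 outside it. In the product, C9 is a saturated carbon bearing the amide carbon C3 as its new neighbour. C4 has two neighbours, O5 and C9, and carries a formal negative charge, and O5, with its hydrogen, carries a formal positive charge. Counted from the minimum at the reactant end of the path: electronic energies, gas phase, geometries from B3LYP-D3(BJ)/def2-SVP throughout. Between M06-2X/def2-TZVP and ωB97M-V/def2-TZVP this step's barrier moves by -1.4 kcal/mol: from 68.0 kcal/mol to 66.6 kcal/mol. For that change the class's median is -1.0 kcal/mol over 73 steps computed alike; eight of ten lie between -1.7 kcal/mol and 0.0 kcal/mol; this step lies inside that span. What carries over to a next step computed alike is the barrier at M06-2X/def2-TZVP plus the class's median, with an allowance of 1.0 kcal/mol, as an estimate of the barrier at ωB97M-V/def2-TZVP: eight of ten or more of the counted steps lay inside. With nothing added this step's barriers at M06-2X/def2-TZVP and at ωB97M-V/def2-TZVP lie 1.4 kcal/mol apart; the class's median added gives a sum of 67.0 kcal/mol, 0.4 kcal/mol away: within the allowance. The 73 steps counted include this step.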